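`C=C/[CH:4]=[N+:5](/C)[O-:3].N#CC[C:7]#[CH:2]>>C=C[C@H:4]1[N:5](C)[O:3][CH:2]=[C:7]1CC#N`

`C/[N+:5]([O-:3])=[CH:4]/C1CC1.N#CC[C:7]#[CH:2]>>C[N:5]1[O:3][CH:2]=[C:7](CC#N)[C@@H:4]1C1CC1`

Each of the two reactions drawn here, read from left to right, is a 1,3-dipolar cycloaddition of a nitrone to an alkyne.

The vinyl member and the cyclopropyl member share one alkyne and one nitrone core. The alkyne is terminal: C2 carries a hydrogen, and C7 carries a cyanomethyl group, whose methylene carbon links the triple bond to the cyano group. In the nitrone core, C4 carries a hydrogen and is double-bonded to N5; N5 carries a methyl group and the formal positive charge; O3, bonded to N5, carries the formal negative charge. In both members, two bonds form: C4-C7 and O3-C2. As drawn, no bond breaks. The double bond C4-N5 drops to a single bond, and the triple bond C7-C2 drops to a double bond. The one group that is changed sits directly on C4, an atom that forms a new bond: a vinyl group in the vinyl member, and a three-membered carbon ring, joined through one of its carbons, in the cyclopropyl member. Each product is a neutral five-membered ring running through C4, N5, O3, C2 and C7, with its double bond between C2 and C7. In that ring, C4 is a stereocentre that carries a hydrogen and the changed group.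

At 1.0 kcal/mol or less a gap counts as too close to call; every barrier below is an electronic energy at B3LYP-D3(BJ)/def2-SVP; each structure is the one optimised in the gas phase, and the solvent model is laid on it by a single point; the zero of both barriers is the separated molecules.

In the gas phase, the vinyl member has a barrier of 7.7 kcal/mol and the cyclopropyl member one of 5.9 kcal/mol; between the two lies a gap of 1.8 kcal/mol, the cyclopropyl member being the lower.

In a conductor-like polarizable continuum model of toluene one finds a barrier of 10.6 kcal/mol for the vinyl member and of 9.0 kcal/mol for the cyclopropyl member: the two lie 1.6 kcal/mol apart, and the cyclopropyl member has the lower barrier.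

Set against the gas phase, the conductor-like model of toluene moves the vinyl member's barrier by +2.9 kcal/mol and the cyclopropyl member's by +3.1 kcal/mol: the gap (the cyclopropyl member's barrier less the vinyl member's) goes from -1.8 kcal/mol to -1.6 kcal/mol and so moves by 0.2 kcal/mol.

Across 266 counted pairs of 274 reactions in this class, a barrier's move has a median size of 2.2 kcal/mol, a gap's move one of 0.2 kcal/mol, and eight of ten gaps move by no more than 0.4 kcal/mol; counted over the 183 pairs whose gap is called in the gas phase: the same order in the conductor-like model of toluene in 173, the other order in none, too close to call in 10; the count holds this pair too.

For a further pair of this class, take the gap in the gas phase as the estimate of the gap in the conductor-like model of toluene, usually to within 0.4 kcal/mol; the barriers themselves move at least twice as far: 2.2 kcal/mol in the median against 0.2 kcal/mol; how true the continuum model is lies outside these numbers.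

Here the gap moves by 0.2 kcal/mol and so lies within the 0.4 kcal/mol that eight of ten keep; and the order stands: the lower barrier is the cyclopropyl member's in the gas phase and in the conductor-like model of toluene.

How often such an estimate holds was counted on some computed cases of the class; for further cases it may hold less often.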